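In the reactant `COC(=O)[C:4]1=[C:9](C(=O)N(C)C)[N:6](C)[C:1](=[O:5])[C:8]1=[O:7]`, a ring of five atoms, the ester group sits on C4 and the dimethylamide group on C9, and these two carbons share the ring's carbon-carbon double bond. N6, the ring neighbour of C9, bears a methyl group. C1 and C8 are adjacent ring carbons, and they bear the carbonyl oxygens O5 and O7.

The step as drawn is `COC(=O)[C:4]1=[C:9](C(=O)N(C)C)[N:6](C)[C:1](=[O:5])[C:8]1=[O:7]>>COC(=O)[C:4](/[C:9](C(=O)N(C)C)=[N:6]/C)=[C:8]=[O:7].[C-:1]#[O+:5]`.

The step drawn here, read from left to right, is a loss of carbon monoxide from a pyrrole-2,3-dione to an imidoylketene.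

Which bonds of the ring are broken? N6-C1 and C1-C8 break, and these are the two ring bonds at C1. C1 therefore leaves the ring with O5 as its sole partner, and the ring is open.

What does the departing fragment look like? C1 and O5 share a double bond in the reactant and a triple bond in `[C-:1]#[O+:5]`, where C1 carries a formal negative charge and O5 a formal positive charge.

What becomes of the nitrogen? N6 keeps its methyl group and its bond to C9. N6-C9 rises to a double bond, so N6 is now an imine nitrogen, and C9 still bears the dimethylamide group.

What becomes of the carbons on the other side of the break? C4-C9 drops to a single bond. C8-C4 rises to a double bond. In `C/[N:6]=[C:9](\C(=O)N(C)C)[C:4](=[C:8]=[O:7])C(=O)OC`, C8 bears two double bonds, one to C4 and one to O7, which makes up the ketene unit, and C4 keeps the ester group.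

Geometries from B3LYP-D3(BJ)/def2-SVP; on them electronic energies in the gas phase, barriers from the reactant at its lowest located minimum.

The barrier of this step: 44.9 kcal/mol at B3LYP/def2-SVP; 44.0 kcal/mol at B3LYP-D3(BJ)/def2-SVP; the move, -0.9 kcal/mol.

That move has a median of -0.6 kcal/mol in its class (125 steps computed alike) and runs from -1.1 kcal/mol to -0.2 kcal/mol in eight of ten: this step lies inside that span.

For a next step of this class computed alike: add the class's median to the barrier at B3LYP/def2-SVP and allow for 0.5 kcal/mol: in eight of ten or more of these steps the sum lay that near the barrier at B3LYP-D3(BJ)/def2-SVP.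

For this step too the sum came within the allowance: 44.3 kcal/mol, 0.3 kcal/mol from its barrier at B3LYP-D3(BJ)/def2-SVP; without the median added the miss is 0.9 kcal/mol; this step is itself among the 125 steps counted.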